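Look at the board with me, and read the step as drawn: `CC(C)C[C:9]1=[CH:1][O:3][C:8]1(C)C>>CC(C)C[C:9]([CH:1]=[O:3])=[C:8](C)C`. The step drawn here, read from left to right, is a four-electron ring opening of a 2H-oxete. What sits on the atoms that react? C8 carries two methyl groups, C9 carries an isobutyl group, and C1 carries one hydrogen. What is the reactant `CC(C)C[C:9]1=[CH:1][O:3][C:8]1(C)C`, then? You are looking at a four-membered ring of three carbons and one oxygen: O3 is bonded to C1 and to C8, and C9 is bonded to both of those carbons, by a double bond to C1 and by a single bond to C8. Which bond breaks? O3-C8 breaks, and the ring opens there. What else do you see change in the drawing? O3-C1 rises to a double bond, C9-C8 rises to a double bond, and C1-C9 drops to a single bond. What stands on the right, then? You get `C[C:8](C)=[C:9]([CH:1]=[O:3])CC(C)C`, an open-chain aldehyde with its formyl carbon C1 attached to the alkene carbon C9. Each barrier stands above the reactant at its lowest located minimum; every barrier here is an electronic energy at B3LYP-D3(BJ)/def2-SVP; no structure was relaxed in a solvent model: each such model acts on the gas-phase geometries as they are. This step's barrier is 23.6 kcal/mol in a conductor-like polarizable continuum model of acetonitrile and 24.0 kcal/mol in the SMD (solvation model based on density) continuum model of acetonitrile; that makes a shift of +0.4 kcal/mol. In the class as counted, 318 steps, eight of ten shifts lie from +0.1 kcal/mol to +0.5 kcal/mol, around a median of +0.3 kcal/mol; this step belongs to those counted and lies within that span. If a further step of this class is in question, to get the barrier in the SMD model of acetonitrile, add 0.3 kcal/mol to the one in the conductor-like model of acetonitrile; the margin on that is 0.2 kcal/mol, the farthest that the span runs from its median; no error of a continuum model is in that margin, only the spread of the shift; at 0.2 kcal/mol the margin is over half of the median's 0.3 kcal/mol: the rule says which way the barrier shifts rather than how far. This step's barrier by the rule is 23.6 kcal/mol plus 0.3 kcal/mol, which is 23.9 kcal/mol; computed in the SMD model of acetonitrile, the barrier is 24.0 kcal/mol, a distance of 0.1 kcal/mol, inside the margin; the barrier in the conductor-like model of acetonitrile, left as it is, lies 0.4 kcal/mol from the value computed in the SMD model of acetonitrile.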